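One bond has to be made and one broken in `CC(=O)/[CH:3]=[CH:4]/[CH2:2][O:5][C:6](N(C)C)=[CH2:1]>>CC(=O)[C@@H:3]([CH2:1][C:6](N(C)C)=[O:5])[CH:4]=[CH2:2]`: C1-C3 forms and O5-C2 breaks. The step drawn here, read from left to right, is a Claisen-type [3,3]-sigmatropic rearrangement of an allyl vinyl or allyl aryl ether, sulfide or amine. The reactant is an open chain and holds no ring. Its vinyl part is the double bond C1-C6, between the unsubstituted methylene end C1 and the carbon C6, and C6 bears a dimethylamino group as well as O5. O5 links C6 to the allyl part through C2, a methylene carbon. C2 is bonded to C4, and C4-C3 is the double bond of the allyl part, drawn trans, with the acetyl group on C3 and C2 on C4. C3 and C4 each carry one hydrogen. The two atoms that meet are C1, the methylene end of the vinyl part, and C3, the carbon of the allyl part that bears the acetyl group. Four other bonds change order as drawn: C6-O5 rises to a double bond, C2-C4 rises to a double bond, C1-C6 drops to a single bond and C4-C3 drops to a single bond. At the saddle point C1, C6, O5, C2, C4 and C3 form a ring of six atoms, a boat, with the acetyl carbonyl group s-cis to the C4-C3 double bond. New in the product is the C1-C3 bond, and with it a dimethylamide group at C6, whose carbonyl oxygen is O5 and whose C1 is a methylene link to C3. C3 is a stereocentre, drawn in one configuration, and bears hydrogen, the acetyl group, C1 and C4, while C4 and C2 make up a vinyl group. The geometries come from B3LYP-D3(BJ)/def2-SVP; the barriers, electronic energies in the gas phase, count from the reactant at its lowest located minimum. -6.4 kcal/mol: by so much this step's barrier moves from B3LYP/def2-SVP, 24.9 kcal/mol, to B3LYP-D3(BJ)/def2-SVP, 18.5 kcal/mol. That move has a median of -3.3 kcal/mol in its class (2,091 steps computed alike) and runs from -5.2 kcal/mol to -1.6 kcal/mol in eight of ten: this step lies under the lower end of that span. A next step of this class computed alike: its barrier at B3LYP/def2-SVP plus the class's median, give or take 1.9 kcal/mol, is what to expect at B3LYP-D3(BJ)/def2-SVP: it held in eight of ten or more of these steps. For this step the sum did not come within the allowance: 21.6 kcal/mol, 3.1 kcal/mol from its barrier at B3LYP-D3(BJ)/def2-SVP.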